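Start with the drawing: `c1ccc([C:1]#[N+:6][S-:3])cc1.C[C:8](C=O)=[CH2:2]>>C[C@@:8]1(C=O)[S:3][N:6]=[C:1](c2ccccc2)[CH2:2]1`. On the left partner, C1 carries a phenyl ring and is tied by a triple bond to N6, and N6 is tied to S3. N6 has the formal plus charge and S3 the formal minus charge, and S3 carries nothing further. On the right partner, C8 carries a methyl group and an aldehyde group, and it is joined by a double bond to C2, a bare methylene end with its two hydrogens. So C8 has two substituents and C2 has none.

As drawn, from left to right, this step is a 1,3-dipolar cycloaddition of a nitrile sulfide to an alkene.

Two bonds form: C1-C2 and S3-C8. The carbon with the phenyl ring is tied to the methylene end, and the sulfur to the carbon with the methyl and aldehyde groups. C2-C8 drops to a single bond, and C1-N6 is drawn double on the right, triple on the left. Formal charges are gone in the drawn product. The drawn product has a five-membered ring of three carbons, one nitrogen and one sulfur. That ring keeps the methyl and aldehyde groups on one carbon, and the phenyl ring stays on the carbon double bonded to nitrogen.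

Two things are worth knowing before planning on this step: how high the climb is, and how the two new bonds get made. Throughout, unless something else is named, barriers are counted from the complex of the two partners and given in electronic energy, in the gas phase, at B3LYP-D3(BJ)/def2-SVP. By bond order is meant the Wiberg bond order in the IAO basis, by charge the IAO charge.

Where does the transition state lie? The transition state comes at 29% of the stretch of the path in which the bonds change. How high is the climb to it? The calculation gives an 11.5 kcal/mol barrier in electronic energy above the complex of the two partners at B3LYP-D3(BJ)/def2-SVP in the gas phase. Beside it stands a 14.7 kcal/mol barrier in electronic energy above the complex of the two partners at ωB97M-V/def2-TZVP//B3LYP-D3(BJ)/def2-SVP in the gas phase.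

Now take the atoms that the drawing pairs up, C1 with C2 and S3 with C8. At 29% of the stretch of the path in which the bonds change, the electronic energy at B3LYP-D3(BJ)/def2-SVP in the gas phase is 11.5 kcal/mol above the complex of the two partners, with C1-C2 at 2.23 Å (bond order 0.28), S3-C8 at 2.88 Å (0.16). Look again at the ring atoms C1, C2, S3 and C8. At 74% of that stretch the energy is -13.0 kcal/mol, with C1-C2 at 1.58 Å (bond order 0.92), S3-C8 at 2.45 Å (0.59). The path goes on beyond the point at 74% of that stretch: the energy there is still 19.4 kcal/mol above the minimum at the product end of the path. The whole step has a reaction energy that comes to -32.4 kcal/mol in electronic energy between the minima at the two ends of the path at B3LYP-D3(BJ)/def2-SVP in the gas phase.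

Do the two new bonds change together or one after the other? Along the path S3-C8 lags behind C1-C2. C1-C2 reaches half of its change at 41% of the stretch of the path in which the bonds change, and S3-C8 reaches half of its change at 57% of that stretch. On the same geometries the more reliable ωB97M-V/def2-TZVP gives this step a reaction energy of -42.5 kcal/mol.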